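Start at the reactant end of the path, with the anion `Cc1ccc2[c:4]([C:3](=[O:1])[O-:8])[n:7][o:6][c:2]2c1`. Take a moment with the drawing. You see a five-membered ring fused to a six-membered ring, and the six-membered ring bears a methyl group. Now follow the labels. C4 carries the carboxylate carbon C3, and C3 carries O1, drawn double, and O8, which holds the negative charge. From C4 you walk round the ring to N7, then to O6, then to C2. Here is the whole step as drawn: `Cc1ccc2[c:4]([C:3](=[O:1])[O-:8])[n:7][o:6][c:2]2c1>>Cc1ccc([C:4]#[N:7])[c:2]([O-:6])c1.[C:3](=[O:1])=[O:8]`. The step drawn here, read from left to right, is a Kemp decarboxylation, in which a 1,2-benzisoxazole-3-carboxylate loses carbon dioxide in one step as the N-O bond breaks.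

Compare the two sides with me. Two bonds break, C3-C4 and N7-O6. On the right you find two species, `Cc1ccc([C:4]#[N:7])[c:2]([O-:6])c1` and `[O:1]=[C:3]=[O:8]`. There C4 and N7 are joined by a triple bond in the cyano group, while O6 stays on C2 and now holds the negative charge. C3 stands alone with O1 and O8, each drawn double, in carbon dioxide. Notice what the drawing leaves open: how the two breaking bonds relate to each other, and what the step costs in energy. We take those questions one at a time, as the path reaches them.

A word on the convention: energies are given in electronic energy at B3LYP-D3(BJ)/ma-def2-SVP (with p functions on hydrogen) in a conductor-like polarizable continuum model of acetonitrile, unless something else is named, and a barrier is counted from the minimum at the reactant end of the path; the geometries were optimised in that medium too. Bond orders are Wiberg bond orders in the IAO basis.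

Put your finger on C3-C4 and N7-O6 in the anion. 4% into the stretch of the path in which the bonds change, the electronic energy at B3LYP-D3(BJ)/ma-def2-SVP (with p functions on hydrogen) in a conductor-like polarizable continuum model of acetonitrile stands at 4.3 kcal/mol above the minimum at the reactant end of the path; C3-C4 is 1.56 Å long (bond order 0.87), N7-O6 is 1.50 Å long (0.96).

Do C3-C4 and N7-O6 change together, or one after the other? Along the path N7-O6 changes before C3-C4. N7-O6 reaches half of its change at 43% of the stretch of the path in which the bonds change, and C3-C4 reaches half of its change at 60% of that stretch.

And the transition state for the breaking of C3-C4 and N7-O6, where does it lie? The transition state comes at 57% of that stretch. How far have C3-C4 and N7-O6 come there? Judged by how far the bond changes have come at the transition state, 57% on average (under 40% early, over 60% late), the transition state is central; the per cent of the stretch says where it lies on the way, which is another measure. And between N7-O6 and C3-C4, which has come further at that point? At the transition state, N7-O6 is further along than C3-C4.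

How high is the barrier to breaking C3-C4 and N7-O6? The calculation gives a barrier in electronic energy above the minimum at the reactant end of the path at B3LYP-D3(BJ)/ma-def2-SVP (with p functions on hydrogen) in a conductor-like polarizable continuum model of acetonitrile that comes to 20.9 kcal/mol. Beside it stands a barrier in electronic energy above the minimum at the reactant end of the path at ωB97M-V/def2-TZVP//B3LYP-D3(BJ)/ma-def2-SVP (with p functions on hydrogen) in a conductor-like polarizable continuum model of acetonitrile that comes to 28.5 kcal/mol.

Now return to C3-C4 and N7-O6 on the product side of the saddle point. 76% into the stretch of the path in which the bonds change, the electronic energy at B3LYP-D3(BJ)/ma-def2-SVP (with p functions on hydrogen) in a conductor-like polarizable continuum model of acetonitrile stands at 16.6 kcal/mol above the minimum at the reactant end of the path; C3-C4 is 2.02 Å long (bond order 0.24), N7-O6 is 2.32 Å long (0.14). At 76% of that stretch the path is not yet at its end: the energy there lies 39.0 kcal/mol above the minimum at the product end of the path. The step as a whole comes to a reaction energy of -22.4 kcal/mol in electronic energy between the minima at the two ends of the path at B3LYP-D3(BJ)/ma-def2-SVP (with p functions on hydrogen) in a conductor-like polarizable continuum model of acetonitrile.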